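Here is the problem as it is set. We are given `[H]/N=[CH:3]\[CH2:7][CH:9](C)[O:6]C>>C[CH:9]=[CH2:7].[H]/N=[CH:3]\[O:6]C`. How high is the barrier above the reactant, and how do C9-O6 and C3-O6 compare in how far along each is at the transition state?

The energies are electronic energies at B3LYP-D3/TZVP in the gas phase, each side as the set optimised it, each molecule on its own: the energies and the saddle point come from the RGD1 data set, which assigned the saddle point to this reaction with a trained classifier and reports no path followed from it at a DFT level. Ours are the bond orders (Wiberg, IAO basis) and the IAO charges, at B3LYP-D3(BJ)/def2-SVP on the set's geometries.

We read the structures. In the reactant, C3 is the imine carbon, bonded to the methylene C7; C7 is bonded to C9, which carries a methyl group and the methoxy oxygen O6. In the products, O6 sits on C3, and C7 and C9 belong to propene. So C3-O6 forms, C7-C3 breaks and C9-O6 breaks, and the four reacting atoms close a ring of four.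

What would one expect from that? The forecaster reasoned that a shift through a four-membered ring has poor orbital overlap and should be costly. It reasoned that the imine carbon would accept an oxygen lone pair readily, and that this should ease the cost somewhat. The forecaster pictured C9-O6 as considerably stretched at the saddle point, since the methyl-bearing C9 could take up positive character. It expected C7-C3 to be stretched too, to a distance somewhat beyond that of C9-O6.

Now the height of the climb. The calculation gives a barrier of 69.0 kcal/mol above the reactant. On that height: the blind forecast of 52.0 kcal/mol for the barrier was 17.0 kcal/mol too low. For the two sides set against each other, the calculation gives a reaction energy of 12.0 kcal/mol. The way back shows a reverse barrier of 57.0 kcal/mol above the separate products.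

Next, the geometry of the ring. The saddle point shows C3-O6 at 1.62 Å and C7-C3 at 1.77 Å and C9-O6 at 1.98 Å at the transition state. On the carbon-carbon distance: the forecast of 2.12 Å for C7-C3 was 0.35 Å too long. On the carbon-oxygen distance: the forecast of 2.02 Å for C9-O6 was 0.04 Å too long, which counts as a hit.

How far has each oxygen bond come? In bond order terms, C9-O6 stands at 63% of its change in bond order, and C3-O6 stands at 60% of its change in bond order.

The answer: a barrier of 69.0 kcal/mol above the reactant at B3LYP-D3/TZVP; C9-O6 and C3-O6 equally far along at the transition state.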